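A student asks: in `C/[N:6]=[N+:4](\C)[N-:8]C(=O)C(F)(F)F.C[C:3](CC#N)=[CH2:2]>>C[N:6]1[N:4](C)[N:8](C(=O)C(F)(F)F)[CH2:2][C@@:3]1(C)CC#N`, which bonds have to be made, which are gone between N6, N8, C2 and C3, and what sits at those atoms?

As drawn, from left to right, this step is a 1,3-dipolar cycloaddition of an azimine to an alkene.

N6-C3 forms, and N8-C2 forms. The two double bonds of the drawing are given up: N6-N4 drops to a single bond, and C3-C2 drops to a single bond.

The azimine on the left is an open chain of three nitrogen atoms with N4 in the middle. N6 carries a methyl group. N4 carries another methyl group and the formal positive charge. N8 carries the formal negative charge and a trifluoroacetyl group, attached through its carbonyl carbon.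

The alkene beside it has two different ends. C2 is a methylene end with two hydrogens. C3 carries a methyl group and a cyanomethyl group, which is a methylene linked to a cyano group.

On the right stands a single molecule with a saturated five-membered ring of three nitrogen atoms and two carbon atoms, and it bears no formal charge. Read round the ring, N4 with its methyl group lies between N6 and N8, N8 with its trifluoroacetyl group is joined to C2, now a ring methylene, and C3 closes back to N6 with its methyl group. C3 also holds the cyanomethyl group and is drawn with a defined configuration.

The two levels differ in how the energy is computed, not in the structures: the geometries are those of B3LYP-D3(BJ)/def2-SVP; all energies are electronic energies in the gas phase; reaction energies are differences between the separate, relaxed molecules of the two sides. The reaction energy of this step is -39.6 kcal/mol at M06-2X/def2-TZVP, -42.0 kcal/mol at ωB97M-V/def2-TZVP; that is a shift of -2.4 kcal/mol. Among the 232 steps counted for this class, the same change of level shifts the reaction energy by -2.1 kcal/mol in the median, by -2.6 kcal/mol to -1.2 kcal/mol in eight of ten; this step, one of those counted, lies inside that span. For a further step in this class, the reaction energy at ωB97M-V/def2-TZVP is estimated as the one at M06-2X/def2-TZVP less 2.1 kcal/mol, allowing 0.9 kcal/mol, as far as that span reaches from the median; that margin is on the change of level alone. Worked on this step, -39.6 kcal/mol less 2.1 kcal/mol makes -41.7 kcal/mol; at ωB97M-V/def2-TZVP the calculation gives -42.0 kcal/mol; the difference, 0.3 kcal/mol, is inside the margin.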